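What can be read off before any number is trusted? Take the reaction as drawn, `CC[C:1]#[N+:2][CH2-:4].C[C:7](C)=[CH:9]C(F)(F)F>>CC[C:1]1=[N:2][CH2:4][C@@H:9](C(F)(F)F)[C:7]1(C)C`. C1 bears an ethyl group, C4 is a bare methylene end, C7 bears two methyl groups, and C9 bears one hydrogen and the trifluoromethyl group. C1-C7 forms and C4-C9 forms, and a ring closes through N2. The second member starts from `C[C:7](C)=[CH:9][N+](=O)[O-]`, and the one change is the nitro group on C9, an atom that gains a bond.

What should that swap do? The forecaster reasoned that the nitro group would conjugate with the alkene and, mistakenly, that this would place positive character on C9, where C4 would attack; such conjugation in fact places that character on the far carbon, C7. It thought the trifluoromethyl group would withdraw only inductively. The forecaster expected the nitro member to have the lower barrier, and it guessed the size of that gap.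

What follows is electronic energy at ωB97M-V/def2-TZVP on geometries from B3LYP-D3(BJ)/def2-SVP in the gas phase, with each barrier counted from the separated molecules, wherever nothing else is named. On the order of the two members, the blind forecast that the nitro member would have the lower barrier holds: the barrier in electronic energy above the separated molecules at ωB97M-V/def2-TZVP//B3LYP-D3(BJ)/def2-SVP in the gas phase for the nitro member, 0.5 kcal/mol, is lower than that for the trifluoromethyl member, 3.6 kcal/mol. The blind forecast of 7.0 kcal/mol for the gap by which the nitro member would lie below the other, both barriers taken in electronic energy above the separated molecules at ωB97M-V/def2-TZVP//B3LYP-D3(BJ)/def2-SVP in the gas phase, came out 3.9 kcal/mol too large. What does the swap on C9 do, then, from member to member? In the calculation, the barrier in electronic energy above the separated molecules at ωB97M-V/def2-TZVP//B3LYP-D3(BJ)/def2-SVP in the gas phase of the nitro member lies 3.1 kcal/mol below that of the trifluoromethyl member.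

The group stands on C9. The next bond to ask about is C4-C9. How long is it at each transition state? C4-C9 at the transition state of the trifluoromethyl member, 2.61 Å, is shorter than that bond at the transition state of the nitro member, 2.76 Å. The bond at the other end of the alkene, C1-C7, needs the same check. C1-C7 at the transition state of the nitro member, 2.28 Å, is shorter than that bond at the transition state of the trifluoromethyl member, 2.35 Å.

How far has each bond come? Bond orders are Wiberg bond orders in the IAO basis, at B3LYP-D3(BJ)/def2-SVP. The mean share of their change in bond order that the two forming bonds have made at the transition state of the trifluoromethyl member, 22%, and that at the transition state of the nitro member, 20%, are about the same. The transition state is early in both members. Within the nitro member, at the transition state of the nitro member, C4-C9 is less advanced than C1-C7. How evenly do the two bonds change across the pair? The synchronicity at the transition state of the nitro member, 0.63, is smaller than that at the transition state of the trifluoromethyl member, 0.88.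

And where does the step end? For the two ring products, the reaction energy in electronic energy between the separate, relaxed molecules of the two sides at ωB97M-V/def2-TZVP//B3LYP-D3(BJ)/def2-SVP in the gas phase for the trifluoromethyl member, -78.4 kcal/mol, and that for the nitro member, -78.5 kcal/mol, are about the same.

Does the C4-C9 distance at the transition state go along with the barrier here?

In this pair the lower barrier in electronic energy above the separated molecules at ωB97M-V/def2-TZVP//B3LYP-D3(BJ)/def2-SVP in the gas phase goes with the longer C4-C9 distance at the transition state.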